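`[CH2:5]=[S+:4][O-:3].CO/[CH:7]=[CH:1]/C=O>>CO[C@@H:7]1[CH2:5][S:4][O:3][C@H:1]1C=O`

`[CH2:5]=[S+:4][O-:3].CC/[CH:7]=[CH:1]/C=O>>CC[C@H:7]1[CH2:5][S:4][O:3][C@@H:1]1C=O`

Taken from left to right as drawn, each of the two reactions is a 1,3-dipolar cycloaddition of a sulfine (a thiocarbonyl oxide) to an alkene.

The single change between the two structures is one group: a methoxy group in the methoxy member, an ethyl group in the ethyl member. The left-hand side of each reaction holds two molecules: the sulfine, with C5 double-bonded to S4 and O3 attached to S4, and an alkene with its double bond between C7 and C1 and a formyl group on C1. The right-hand side holds one molecule, a five-membered ring of C7, C5, S4, O3 and C1. Two bonds are new there: C5-C7 and O3-C1. C5-S4 drops to a single bond, C7-C1 drops to a single bond, and the formal charges on S4 and O3 are gone. The changed group stands on C7 on both sides, directly on an atom whose bonds change: on the left an alkene carbon, on the right the ring carbon joined to C5.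

Both reaction energies are defined alike: the difference between the separate, relaxed molecules of the two sides, with the left-hand side subtracted; reactants and products keep the structures optimised at B3LYP-D3(BJ)/def2-SVP, at whichever level their energy is computed; the reaction energies compared are electronic ones, for the gas phase; a difference of 1.0 kcal/mol or less is too close to call; above that, the lower reaction energy is the more negative or less positive one.

The methoxy member's reaction energy at M06-2X/def2-TZVP amounts to -26.5 kcal/mol, the ethyl member's to -33.0 kcal/mol; the ethyl member's reaction energy is the lower of the two, by 6.5 kcal/mol.

At ωB97M-V/def2-TZVP the methoxy member shows a reaction energy of -25.4 kcal/mol, the ethyl member one of -32.2 kcal/mol; the ethyl member's reaction energy is the lower of the two, by 6.8 kcal/mol.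

The ethyl member's reaction energy less the methoxy member's equals the energy of an exchange on paper, in which the ethyl member's reaction runs forwards and the methoxy member's backwards.

On going from M06-2X/def2-TZVP to ωB97M-V/def2-TZVP the reaction energy of the methoxy member shifts by +1.1 kcal/mol, the one of the ethyl member by +0.8 kcal/mol; the difference reads -6.5 kcal/mol at M06-2X/def2-TZVP and -6.8 kcal/mol at ωB97M-V/def2-TZVP and so changes by 0.3 kcal/mol.

For this class the count runs over 495 pairs, which draw on 378 reactions: 0.3 kcal/mol is the median size of a difference's change, 0.6 kcal/mol that of a reaction energy's shift; in eight pairs out of ten the change is 0.8 kcal/mol or less; for the 368 pairs that can be ranked at M06-2X/def2-TZVP, the ranking at ωB97M-V/def2-TZVP is the same in 346, reversed in none and too close to call in 22; the pairs counted for the class include this pair.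

Given a further pair from this class, the difference at ωB97M-V/def2-TZVP can be put equal to the one at M06-2X/def2-TZVP, a rule that is off by 0.8 kcal/mol or less eight times out of ten; of the 368 ranked pairs the ranking survives in 346; single reaction energies are shifted at least twice as much, 0.6 kcal/mol against 0.3 kcal/mol in the median; the accuracy of either level is not what these counts test.

Held against that rule, this pair's difference changes by 0.3 kcal/mol, within the rule's 0.8 kcal/mol; the ranking is the same both times: the ethyl member lies lower at M06-2X/def2-TZVP and at ωB97M-V/def2-TZVP.

How often such an estimate holds was counted on some computed cases of the class; for further cases it may hold less often.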